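In `c1(cc(C[C@@H](C(O)=O)[CH:4]Cc2ccc(c(O)c2)O)ccc1O)O.C(OC)([CH:5]=[CH2:3])=O>>c1c(c(O)cc(C[C@H:4]([C@@H](Cc2cc(c(O)cc2)O)C(O)=O)[CH2:3][CH:5]C(=O)OC)c1)O`, the substrate carries its radical centre on C4, which bears one hydrogen and a methylene group linked to a ring with two adjacent hydroxyl groups. The carbon next to C4 holds the carboxylic acid group and a second methylene group linked to such a ring. In the methyl acrylate, C3 is the methylene end of the double bond, and C5, its other carbon, bears the ester group. The drawing shows an addition of a carbon radical to an alkene with an acceptor group. C4-C3 forms, and C3-C5 becomes single. In the product as drawn, the radical centre is C5, beside the ester group. How long is C4-C3 in the transition structure, and how far has C3-C5 stretched there from its length in the alkene? For the double bond of the methyl acrylate, the calculation gives a C3-C5 distance of 1.32 Å at the reactant end of the path. Between the two partners stands C4-C3 measuring 2.31 Å in the transition state, and within the alkene unit C3-C5 measuring 1.35 Å at the saddle point. The new radical has C4-C3 of length 1.55 Å at the product end of the path, with a C3-C5 separation of 1.48 Å at the path's end. How high is the climb to that geometry, and where does the step finish in energy? OrbMol v2 (a neural network potential) provided the energies and coordinates. For what comes next, gas-phase free energy (298 K, 1 atm, low modes after Grimme) is meant, counted from the complex of the two partners. The climb comes out as a barrier of 7.3 kcal/mol. Over the whole step, the calculation finds a reaction energy of -20.6 kcal/mol, between the two end minima. Just one starting arrangement and conformer of the partners was followed. The potential approximates ωB97M-V in def2-TZVPD.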